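`C[C:2]#[CH:1].CC(C)(C)[S:5][OH:7]`

Study notes, a sulfur partner adding across a triple bond. Start with the drawing. C1 is the terminal alkyne carbon and carries one hydrogen of its own. C2, its neighbour, carries the methyl group. In the other partner, S5 carries the tert-butyl group and O7, and O7 carries H7. The step as drawn:

`C[C:2]#[CH:1].CC(C)(C)[S:5][OH:7]>>CC(C)(C)[S@:5]([C:2](C)=[CH2:1])=[O:7]`

As drawn, from left to right, this step is a syn addition of a sulfenic acid to an alkyne over five centres, giving the vinyl sulfoxide.

Bookkeeping from the drawing. On the right, S5 is bonded to C2, so C2-S5 forms. The former H7 sits on C1, so C1-H7 forms and O7-H7 breaks. That makes two bonds forming and one breaking. C1 ends up with two hydrogens, the former H7 and the one it started with, and C2 keeps its methyl group. C1-C2 is drawn triple on the left and double on the right. The sulfur-oxygen link is drawn single on the left and double on the right, and S5 ends up bonded to the tert-butyl group, O7 and C2.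

Two things stay open for now: where the transition state sits on the path, and how the bonds keep time with each other.

Conventions, so that future me reads the numbers correctly. Unless something else is named, barriers are counted from the complex of the two partners and given in electronic energy, in the gas phase, at B3LYP-D3(BJ)/def2-SVP. The bond orders are of Wiberg's kind, in the IAO basis and the charges are IAO charges. The path runs in one stage.

Now along the path, watching three distances: H7 to C1, H7 to O7 and S5 to C2. 25% of the way along the stretch of the path in which the bonds change, the electronic energy at B3LYP-D3(BJ)/def2-SVP in the gas phase lies 12.1 kcal/mol above the complex of the two partners; C1-H7 measures 1.72 Å (bond order 0.13), C2-S5 measures 2.60 Å (0.15), O7-H7 measures 1.01 Å (0.73).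

Where does the transition state lie? The transition state is reached at 48% of the stretch of the path in which the bonds change.

And how high is that saddle point? The computed climb comes to a barrier of 16.8 kcal/mol in electronic energy above the complex of the two partners at B3LYP-D3(BJ)/def2-SVP in the gas phase. Beside it goes a barrier of 20.9 kcal/mol in electronic energy above the complex of the two partners at ωB97M-V/def2-TZVP//B3LYP-D3(BJ)/def2-SVP in the gas phase.

How far have the three bonds come at that point? Early or late is judged here by the bond orders: on average the three forming and breaking bonds have come 40% of their way at the transition state (early under 40%, late over 60%), which makes it central; the place on the way, in per cent of the stretch, is a second measure.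

Do O7-H7 and C1-H7 change one after the other, or in the same stretch of the path? Along the path O7-H7 and C1-H7 change together.

And at the transition state, is one of these two further along? O7-H7 and C1-H7 are about equally far along at the transition state.

Further along, the same three bonds again: C1-H7, C2-S5 and O7-H7. 75% of the way along the stretch of the path in which the bonds change, the electronic energy at B3LYP-D3(BJ)/def2-SVP in the gas phase lies 1.7 kcal/mol above the complex of the two partners; C1-H7 measures 1.12 Å (bond order 0.83), C2-S5 measures 2.23 Å (0.65), O7-H7 measures 1.72 Å (0.10).

The point at 75% of that stretch is not the path's end: its energy stands 18.6 kcal/mol above the minimum at the product end of the path. The step has a reaction energy of -16.9 kcal/mol in electronic energy between the minima at the two ends of the path at B3LYP-D3(BJ)/def2-SVP in the gas phase.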